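Which groups sit on or next to the reacting atoms as drawn? In `COC(=O)[N-:4]/[N+:6](C)=[N:5]/C.N#CC[CH:9]=[CH2:3]>>COC(=O)[N:4]1[N:6](C)[N:5](C)[CH2:3][C@H:9]1CC#N`, a methoxycarbonyl group sits on N4, a methyl group on N6 and another methyl group on N5, while C9 carries a cyanomethyl group and one hydrogen, and C3 is a methylene end with two hydrogens. As drawn, from left to right, this step is a 1,3-dipolar cycloaddition of an azimine to an alkene.

What does each molecule bring? `C/[N:5]=[N+:6](\C)[N-:4]C(=O)OC` is the azimine: a chain of three nitrogens, N4, N6 and N5 in that order, with N6 in the middle. As drawn, N4 bears a formal negative charge, N6 bears a formal positive charge, and N5 is joined to N6 by a double bond. `[CH2:3]=[CH:9]CC#N` is the alkene: its double bond joins C9 to C3, and a methylene group separates C9 from the cyano group at the end of the side chain. The ester group and the cyano group take part in none of the bond changes as drawn.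

Which bonds change, and between which atoms? Each end of the nitrogen chain meets one alkene carbon. The new bond N5-C3 joins the methyl-bearing end of the chain to the methylene end of the alkene, and the new bond N4-C9 joins the nitrogen with the ester group to the carbon with the side chain. N5-N6 drops to a single bond, and C3-C9 drops to a single bond.

What is new on the right? A five-membered ring closes through N4, N6, N5, C3 and C9: three nitrogens in a row and two carbons. The ring holds no double bond and no formal charge, and C9 is now a stereocentre, bearing N4, C3, the cyanomethyl group and its hydrogen.

Both barriers are electronic energies in the gas phase, counted from the complex of the two partners, on geometries from B3LYP-D3(BJ)/def2-SVP. Counted from the separated molecules this step's barrier at B3LYP-D3(BJ)/def2-SVP is 1.7 kcal/mol: the two first bind to a complex 13.4 kcal/mol below them, and it is from that complex that the climb to the saddle point starts; so the barriers here count from it. One caution: in a basis of this size each partner borrows the other's basis functions once the two are close, which lowers the complex and the transition state by a few kcal/mol against the separated molecules (basis-set superposition). From B3LYP-D3(BJ)/def2-SVP to ωB97M-V/def2-TZVP this step's barrier goes from 15.1 kcal/mol to 20.0 kcal/mol: by +4.9 kcal/mol. The 186 steps of its class computed alike show +4.7 kcal/mol in the median for that change, eight of ten between +2.8 kcal/mol and +6.3 kcal/mol: this step lies inside that span. A next step of this class computed alike: its barrier at B3LYP-D3(BJ)/def2-SVP plus the class's median, give or take 1.9 kcal/mol, is what to expect at ωB97M-V/def2-TZVP: it held in eight of ten or more of these steps. On this step itself 15.1 kcal/mol with the median added gives 19.8 kcal/mol, 0.2 kcal/mol from the 20.0 kcal/mol at ωB97M-V/def2-TZVP: within that allowance; with nothing added the two barriers lie 4.9 kcal/mol apart; this step is one of the 186 steps counted.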